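Start where the forecaster started, and you will see the difficulty. What could it see? It had the two structures, the bonds that change, the level, the medium and the question. What could it not see? It had no energy, no length and no charge from the calculation. Here is the step as drawn: `CC(=O)[N-:8]/[N+:4](C)=[N:2]/C.C[C:7](C)=[CH2:1]>>CC(=O)[N:8]1[N:4](C)[N:2](C)[CH2:1][C:7]1(C)C`. The step drawn here, read from left to right, is a 1,3-dipolar cycloaddition of an azimine to an alkene. Partner A is `C/[N:2]=[N+:4](\C)[N-:8]C(C)=O`, which bears N2, N4 and N8, and partner B is `[CH2:1]=[C:7](C)C`, which bears C1 and C7.

Now read the drawing with me. N4 carries the formal positive charge and N8 the formal negative charge. N8 bears the acetyl group, while N2 and N4 each bear a methyl group. C1 is the methylene end of the alkene, and C7 bears two methyl groups. Two bonds form: N2-C1 and N8-C7. N2-N4 drops to a single bond, and C1-C7 drops to a single bond. The product holds a five-membered ring of three nitrogens and two carbons.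

What did the forecaster make of this? It reasoned that C1 would be the nucleophilic end of the alkene and that N2 would be the electrophilic end of the dipole. It expected N2-C1 to be the shorter contact at the transition state. It argued that the acetyl group would make N8 less nucleophilic and that the two methyl groups on C7 would keep N8-C7 long. The forecaster expected a strongly downhill step. It also pictured partial N2-C1 bonding and pyramidal alkene carbons at the transition state, and it concluded that the transition state would be central. The forecaster reasoned that a reactive dipole and an alkene with two methyl groups would keep the barrier down, and that the approach to C7 and the lost acetyl conjugation would add to it.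

Turn now to the calculation. The path has a single stage. Where do the reacting ends stand? The optimised structure has N2-C1 at 2.01 Å at the transition state. The forecast of 2.10 Å for N2-C1 came out 0.09 Å too long, which counts as a hit. The path ends with N2-C1 at 1.45 Å at the product end of the path. And the other new bond? The same structure has N8-C7 at 2.24 Å at the transition state. The forecast of 2.40 Å for N8-C7 came out 0.16 Å too long. The closed ring holds N8-C7 at 1.50 Å at the product end of the path.

How far have these bonds come? Charges are IAO charges and bond orders are Wiberg bond orders in the IAO basis, at B3LYP-D3(BJ)/def2-SVP. The two new contacts carry an N2-C1 bond order of 0.46 at the transition state and an N8-C7 bond order of 0.31. Within the partners, the structure holds an N2-N4 bond order of 1.31 and a C1-C7 bond order of 1.42. N2-C1 has made 45% of its change in bond order, and N8-C7 has made 33% of its change in bond order. On average the two forming bonds stand at 39% of their change in bond order. The calculation also assigns a synchronicity of 0.84 at the transition state. The blind forecast that the transition state would be central does not hold: the transition state is early.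

What about the frontier orbitals? The gap from the HOMO of partner A to the LUMO of partner B at B3LYP-D3(BJ)/def2-SVP, 6.9 eV, is larger than the gap from the HOMO of partner B to the LUMO of partner A at B3LYP-D3(BJ)/def2-SVP, 4.6 eV.

What does it cost to reach this structure? What follows is electronic energy at ωB97M-V/def2-TZVP on geometries from B3LYP-D3(BJ)/def2-SVP in the gas phase wherever nothing else is named, with each barrier counted from the complex of the two partners. Begin with the partners on their own: the electronic distortion energy of partner B at B3LYP-D3(BJ)/def2-SVP in the gas phase, 12.7 kcal/mol, is larger than that of partner A, 10.1 kcal/mol. Against that stands an electronic interaction energy of -14.5 kcal/mol between the two distorted partners at the transition state at B3LYP-D3(BJ)/def2-SVP in the gas phase. The 10.1 kcal/mol of electronic energy to distort partner A, the 12.7 kcal/mol of electronic energy to distort partner B and the electronic interaction energy of -14.5 kcal/mol between them add up to the barrier of 8.3 kcal/mol in electronic energy above the separated molecules at B3LYP-D3(BJ)/def2-SVP in the gas phase.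

Where does the path finish? The calculation arrives at a reaction energy in electronic energy between the minima at the two ends of the path at ωB97M-V/def2-TZVP//B3LYP-D3(BJ)/def2-SVP in the gas phase that comes to -29.7 kcal/mol.

And how high is the pass? The computed profile has a barrier in electronic energy above the complex of the two partners at ωB97M-V/def2-TZVP//B3LYP-D3(BJ)/def2-SVP in the gas phase that comes to 23.3 kcal/mol. The blind forecast of 16.0 kcal/mol for the barrier in electronic energy above the complex of the two partners at ωB97M-V/def2-TZVP//B3LYP-D3(BJ)/def2-SVP in the gas phase came out 7.3 kcal/mol too low.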